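Question: for the step `[H]/N=[C:2](\[NH-:7])[N@@+:8](C)(N)[CH:4]=C>>[H]/N=[C:2](\[NH:7][CH:4]=C)[N:8](C)N`, describe what happens from the structures and state how the barrier responds to the level of theory.

Answer. In the reactant `[H]/N=[C:2](\[NH-:7])[N@@+:8](C)(N)[CH:4]=C` the atom N8 is drawn with a positive formal charge and carries four substituents: a methyl group, an amino group, the vinyl carbon C4 and the amidine carbon C2. C2 in turn bears an imine nitrogen with its hydrogen and the atom N7, which is drawn with a negative formal charge and one hydrogen. The two charged nitrogens are thus separated by C2 alone, and the vinyl group sits on the cationic one. In the product `[H]/N=[C:2](\[NH:7][CH:4]=C)[N:8](C)N` the vinyl group is found on N7, and both formal charges are gone. Two bonds must therefore change as drawn: N7-C4 forms and N8-C4 breaks. The carbon-carbon double bond of the vinyl group, the methyl group and the amino group are drawn the same on both sides. C4 moves from N8 to N7 across C2, so at the saddle point the reacting atoms N7, C2, N8 and C4 form a ring of four atoms.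

How high is the climb to this saddle point, and how does the number move when the same geometries are evaluated at other levels? A convention comes in at this point: the level is B3LYP-D3(BJ)/def2-SVP in the gas phase and the energies are given in electronic energy, unless something else is named; a barrier is counted from the minimum at the reactant end of the path. The calculation gives a barrier of 31.4 kcal/mol in electronic energy above the minimum at the reactant end of the path at B3LYP-D3(BJ)/def2-SVP in the gas phase. The energy change between the two ends comes out as a -34.1 kcal/mol reaction energy in electronic energy between the minima at the two ends of the path at B3LYP-D3(BJ)/def2-SVP in the gas phase.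

What does the dispersion term contribute? With the term left out, the calculation gives a barrier of 30.7 kcal/mol in electronic energy above the minimum at the reactant end of the path at B3LYP/def2-SVP//B3LYP-D3(BJ)/def2-SVP in the gas phase. As for its effect, at B3LYP-D3(BJ)/def2-SVP, in electronic energy, the D3(BJ) dispersion term moves the barrier, counted from the minimum at the reactant end of the path, by 0.7 kcal/mol, which counts as about the same.

Next come the two single-point levels with the other basis set. The calculation gives a barrier of 32.5 kcal/mol in electronic energy above the minimum at the reactant end of the path at M06-2X/def2-TZVP//B3LYP-D3(BJ)/def2-SVP in the gas phase, alongside a -30.9 kcal/mol reaction energy in electronic energy between the minima at the two ends of the path at M06-2X/def2-TZVP//B3LYP-D3(BJ)/def2-SVP in the gas phase. Against the geometry's own level, going from B3LYP-D3(BJ)/def2-SVP to M06-2X/def2-TZVP//B3LYP-D3(BJ)/def2-SVP, in electronic energy in the gas phase, raises the barrier, counted from the minimum at the reactant end of the path, by 1.1 kcal/mol. The remaining level yields a barrier of 31.8 kcal/mol in electronic energy above the minimum at the reactant end of the path at ωB97M-V/def2-TZVP//B3LYP-D3(BJ)/def2-SVP in the gas phase, alongside a -30.8 kcal/mol reaction energy in electronic energy between the minima at the two ends of the path at ωB97M-V/def2-TZVP//B3LYP-D3(BJ)/def2-SVP in the gas phase. For this comparison, going from B3LYP-D3(BJ)/def2-SVP to ωB97M-V/def2-TZVP//B3LYP-D3(BJ)/def2-SVP, in electronic energy in the gas phase, moves the barrier, counted from the minimum at the reactant end of the path, by 0.4 kcal/mol, which counts as about the same.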